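Notes to self on the elimination `CS[C:1](=[S:7])[O:3][C@H:6]1CCC[CH2:8]1>>CS[C:1]([SH:7])=[O:3].C1C[CH:6]=[CH:8]C1`. Start with what sits around the reacting atoms. C1 carries three heteroatoms: a methylthio group, the doubly bonded S7, and O3. O3 links C1 to C6 of a cyclopentane ring, and the ring neighbour C8 holds H8. Counting round C1, S7, H8, C8, C6 and O3 gives a ring of six atoms. In the step H8-S7 forms, H8-C8 breaks and C6-O3 breaks. C8-C6 rises to a double bond, O3-C1 rises to a double bond, and C1-S7 drops to a single bond. Out come `CSC(=O)S` and `C1=CCCC1`.

What would one guess from the drawing alone? The forecaster reasoned that H8 and O3 would need to lie on the same side of the ring, and it thought that a five-membered ring should reach this arrangement easily. The forecaster judged S7 to be a soft, polarizable hydrogen acceptor, helped somewhat by the methylthio group. It expected the swap of the carbon-sulfur double bond for a carbon-oxygen double bond to ease the climb. For the reaction energy the forecaster argued that the same swap, with the new bond to H8 and the new alkene, should outweigh the two bonds given up.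

Convention for every energy below: barriers are counted from the reactant at its lowest located minimum; unless something else is named they are given in electronic energy, in the gas phase, at ωB97M-V/def2-TZVP//B3LYP-D3(BJ)/def2-SVP. The calculation gives a barrier of 34.9 kcal/mol in electronic energy above the reactant at its lowest located minimum at ωB97M-V/def2-TZVP//B3LYP-D3(BJ)/def2-SVP in the gas phase. On the height, the blind forecast of 33.0 kcal/mol for the barrier in electronic energy above the reactant at its lowest located minimum at ωB97M-V/def2-TZVP//B3LYP-D3(BJ)/def2-SVP in the gas phase came out 1.9 kcal/mol too low, which counts as a hit.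

Now the same saddle point at other levels: on this one geometry the barrier in electronic energy above the reactant at its lowest located minimum in the gas phase comes to 29.6 kcal/mol at B3LYP-D3(BJ)/def2-SVP, 30.4 kcal/mol at PBE0-D3(BJ)/def2-TZVP, 33.5 kcal/mol at ωB97X-D/def2-TZVP and 34.9 kcal/mol at ωB97M-V/def2-TZVP. Against the geometry's own level, going from B3LYP-D3(BJ)/def2-SVP to PBE0-D3(BJ)/def2-TZVP//B3LYP-D3(BJ)/def2-SVP, in electronic energy in the gas phase, moves the barrier by 0.8 kcal/mol, which counts as about the same. Likewise, going from B3LYP-D3(BJ)/def2-SVP to ωB97X-D/def2-TZVP//B3LYP-D3(BJ)/def2-SVP, in electronic energy in the gas phase, raises the barrier by 3.8 kcal/mol.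

For the two sides the calculation gives a reaction energy of 10.2 kcal/mol in electronic energy between the separate, relaxed molecules of the two sides at ωB97M-V/def2-TZVP//B3LYP-D3(BJ)/def2-SVP in the gas phase. On the reaction energy, the blind forecast of -4.0 kcal/mol for the reaction energy in electronic energy between the separate, relaxed molecules of the two sides at ωB97M-V/def2-TZVP//B3LYP-D3(BJ)/def2-SVP in the gas phase came out 14.2 kcal/mol too low.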